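`C[Se@:7](=[O:8])[C@:2](C)(c1ccc([N+](=O)[O-])cc1)[CH3:9]`

The question is how high the barrier of this step stands, and which of its several numbers is meant by that height.

C2 carries a methyl group, a para-nitrophenyl ring, the methyl carbon C9 and the selenium Se7. Se7 carries a second methyl group and the oxygen O8, and H9 sits on C9. The step as drawn is `C[Se@:7](=[O:8])[C@:2](C)(c1ccc([N+](=O)[O-])cc1)[CH3:9]>>C[Se:7][OH:8].C[C:2](c1ccc([N+](=O)[O-])cc1)=[CH2:9]`. The step drawn here, read from left to right, is a selenoxide syn elimination. H9 passes from C9 to O8: the H9-O8 bond forms, and the H9-C9 and C2-Se7 bonds break. Se7-O8 drops to a single bond, and C9-C2 rises to a double bond. The transition state holds a ring of five reacting atoms.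

The forecaster reasoned that the bond from Se7 to C2 was long and weak. Loss of that bond should be cheap. It reasoned that O8 was a good internal base for H9. Both points should ease the climb. The forecaster expected a reaction that releases energy, because a weak carbon-selenium bond would give way to a new pi bond and a strong H9-O8 bond.

What follows is electronic energy at ωB97M-V/def2-TZVP on geometries from B3LYP-D3(BJ)/def2-SVP in the gas phase, with each barrier counted from the reactant at its lowest located minimum, wherever nothing else is named. For the climb to the saddle point, the calculation finds a barrier that comes to 24.5 kcal/mol in electronic energy above the reactant at its lowest located minimum at ωB97M-V/def2-TZVP//B3LYP-D3(BJ)/def2-SVP in the gas phase. The blind forecast of 19.0 kcal/mol for the barrier in electronic energy above the reactant at its lowest located minimum at ωB97M-V/def2-TZVP//B3LYP-D3(BJ)/def2-SVP in the gas phase turned out 5.5 kcal/mol too low.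

Zero-point energy is the vibrational energy that a molecule keeps even at absolute zero. Counting it brings a barrier that comes to 21.4 kcal/mol in electronic energy with zero-point energy above the reactant at its lowest located minimum at ωB97M-V/def2-TZVP//B3LYP-D3(BJ)/def2-SVP in the gas phase. Enthalpy brings a barrier that comes to 21.1 kcal/mol in enthalpy above the reactant at its lowest located minimum at ωB97M-V/def2-TZVP//B3LYP-D3(BJ)/def2-SVP in the gas phase. The step to free energy gives a barrier that comes to 21.6 kcal/mol in free energy (harmonic, 1 atm) above the reactant at its lowest located minimum at ωB97M-V/def2-TZVP//B3LYP-D3(BJ)/def2-SVP in the gas phase. The other standard state gives a barrier that comes to 21.6 kcal/mol in free energy (harmonic, 1 M) above the reactant at its lowest located minimum at ωB97M-V/def2-TZVP//B3LYP-D3(BJ)/def2-SVP in the gas phase. The treatment of low modes yields a barrier that comes to 21.5 kcal/mol in free energy (low modes after Grimme, 1 atm) above the reactant at its lowest located minimum at ωB97M-V/def2-TZVP//B3LYP-D3(BJ)/def2-SVP in the gas phase. With the same treatment, the other standard state yields a barrier that comes to 21.5 kcal/mol in free energy (low modes after Grimme, 1 M) above the reactant at its lowest located minimum at ωB97M-V/def2-TZVP//B3LYP-D3(BJ)/def2-SVP in the gas phase.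

Now the geometries stay and the method changes. With the saddle point and the minima on both sides kept as optimised at B3LYP-D3(BJ)/def2-SVP, the barrier in electronic energy above the reactant at its lowest located minimum in the gas phase comes to 14.1 kcal/mol at B3LYP-D3(BJ)/def2-SVP, 23.4 kcal/mol at M06-2X/def2-TZVP, 19.9 kcal/mol at PBE0-D3(BJ)/def2-TZVP, 24.3 kcal/mol at ωB97X-D/def2-TZVP and 24.5 kcal/mol at ωB97M-V/def2-TZVP. Set against the level of the geometries, in electronic energy in the gas phase, the change from B3LYP-D3(BJ)/def2-SVP to PBE0-D3(BJ)/def2-TZVP//B3LYP-D3(BJ)/def2-SVP raises the barrier, counted from the reactant at its lowest located minimum, by 5.8 kcal/mol. For the next functional, in electronic energy in the gas phase, the change from B3LYP-D3(BJ)/def2-SVP to M06-2X/def2-TZVP//B3LYP-D3(BJ)/def2-SVP raises the barrier, counted from the reactant at its lowest located minimum, by 9.3 kcal/mol. The last comparison runs the same way: in electronic energy in the gas phase, the change from B3LYP-D3(BJ)/def2-SVP to ωB97X-D/def2-TZVP//B3LYP-D3(BJ)/def2-SVP raises the barrier, counted from the reactant at its lowest located minimum, by 10.2 kcal/mol.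

The continuum solvents come last. The barrier, counted from the reactant at its lowest located minimum, rises by 1.1 kcal/mol on the way from the gas phase into a conductor-like polarizable continuum model of toluene, at B3LYP-D3(BJ)/def2-SVP, in electronic energy. The barrier, counted from the reactant at its lowest located minimum, moves by 0.6 kcal/mol on the way from the gas phase into the SMD (solvation model based on density) continuum model of toluene, at B3LYP-D3(BJ)/def2-SVP, in electronic energy: the two values count as about the same. The barrier, counted from the reactant at its lowest located minimum, rises by 2.0 kcal/mol on the way from the gas phase into a conductor-like polarizable continuum model of acetonitrile, at B3LYP-D3(BJ)/def2-SVP, in electronic energy. The barrier, counted from the reactant at its lowest located minimum, rises by 1.7 kcal/mol on the way from the gas phase into the SMD (solvation model based on density) continuum model of acetonitrile, at B3LYP-D3(BJ)/def2-SVP, in electronic energy.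

The step leads on to the products. The path ends with a -5.6 kcal/mol reaction energy in electronic energy between the minima at the two ends of the path at ωB97M-V/def2-TZVP//B3LYP-D3(BJ)/def2-SVP in the gas phase. The geometry's own level shows a -8.0 kcal/mol reaction energy in electronic energy between the minima at the two ends of the path at B3LYP-D3(BJ)/def2-SVP in the gas phase. The products stand at a 1.7 kcal/mol reaction energy in electronic energy between the separate, relaxed molecules of the two sides at ωB97M-V/def2-TZVP//B3LYP-D3(BJ)/def2-SVP in the gas phase. The blind forecast of -9.0 kcal/mol for the reaction energy in electronic energy between the separate, relaxed molecules of the two sides at ωB97M-V/def2-TZVP//B3LYP-D3(BJ)/def2-SVP in the gas phase turned out 10.7 kcal/mol too low.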